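The ring comes first. At the saddle point of `C[C:5](C)=[NH:8].C=[C:7]=[C:6](C)[CH2:1]O>>C=[C:7](/[C:6](C)=[CH:1]\O)[C:5](C)(C)[NH2:8]` the reacting atoms form a ring of six: C1, C6, C7, C5, N8 and H1. I go round it bond by bond. C5 carries the nitrogen and two methyl groups. C7 is the central carbon of the allene. C5-C7 forms. C1 carries the hydroxyl group and the hydrogen H1. C1-H1 breaks, and N8-H1 forms in the same step. C5-N8 drops to a single bond. C7-C6 drops to a single bond too. C6-C1 rises to a double bond. So the product has the amino group on C5, a methylene end on C7, and the hydroxyl group on the doubly bonded C1.

That settles the bonds. Now the energy. The saddle point and the minima on both sides were optimised at B3LYP-D3(BJ)/def2-SVP in the gas phase. Every other level is a single point on those geometries. I have two questions. How high is this barrier? And how far does the number differ from level to level?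

What follows is electronic energy at B3LYP-D3(BJ)/def2-SVP in the gas phase wherever nothing else is named, with each barrier counted from the separated molecules. I start at the level of the geometries, where this step costs a barrier in electronic energy above the separated molecules at B3LYP-D3(BJ)/def2-SVP in the gas phase that comes to 24.7 kcal/mol. I keep the same structures and take the next level, which gives a barrier in electronic energy above the separated molecules at B3LYP/def2-SVP//B3LYP-D3(BJ)/def2-SVP in the gas phase that comes to 34.2 kcal/mol. The third level gives a barrier in electronic energy above the separated molecules at M06-2X/def2-TZVP//B3LYP-D3(BJ)/def2-SVP in the gas phase that comes to 35.0 kcal/mol.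

Now I set each one against the level of the geometries, in the same order. Set against B3LYP-D3(BJ)/def2-SVP, B3LYP/def2-SVP//B3LYP-D3(BJ)/def2-SVP raises the barrier, counted from the separated molecules, by 9.5 kcal/mol, both in electronic energy in the gas phase. I take the third level the same way: set against B3LYP-D3(BJ)/def2-SVP, M06-2X/def2-TZVP//B3LYP-D3(BJ)/def2-SVP raises the barrier, counted from the separated molecules, by 10.3 kcal/mol, both in electronic energy in the gas phase.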